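`CCC[C:3](=[O:8])[N:9](C)[SiH:2](C)C`

Trust the drawing and nothing else to begin with. C3 carries a propyl chain, a double bond to O8 and a single bond to N9. N9 carries a methyl group and Si2, and Si2 in turn carries one hydrogen and two methyl groups. The reaction as drawn is `CCC[C:3](=[O:8])[N:9](C)[SiH:2](C)C>>CCC/[C:3]([O:8][SiH:2](C)C)=[N:9]\C`. As drawn, from left to right, this step is a 1,3-shift of a silyl group from nitrogen to oxygen. Si2-O8 forms and Si2-N9 breaks. C3-O8 drops to a single bond, and N9-C3 rises to a double bond.

What could anyone foresee from these structures alone? The forecaster reasoned that silicon would expand its coordination readily. It expected O8 to begin binding Si2 before Si2-N9 gave way, with a transient five-coordinate silicon bridging O8 and N9. The forecaster argued that the amide conjugation given up in the bridged arrangement would set the cost, and that the strong silicon-oxygen bond being formed would keep it in check. It expected the two ends to lie close in energy, so the transition state should sit roughly midway. The whole passage should run as one continuous stage, with a single saddle point and no intermediate plateau.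

None of that is evidence yet. Numbers need their terms stated. Unless something else is named, barriers are counted from the minimum at the reactant end of the path and given in electronic energy, in the gas phase, at B3LYP-D3(BJ)/def2-SVP. Bond orders are Wiberg bond orders in the IAO basis.

Where do Si2 and O8 stand near the start of the stretch? At 1% of the stretch of the path in which the bonds change, the electronic energy at B3LYP-D3(BJ)/def2-SVP in the gas phase is 5.9 kcal/mol above the minimum at the reactant end of the path, with Si2-O8 at 2.55 Å (bond order 0.08), Si2-N9 at 1.83 Å (0.74). Keep an eye on N9 as well.

Where does the transition state lie? The transition state lies at 47% of the stretch of the path in which the bonds change. And what do Si2-O8 and Si2-N9 look like at that point? At 47% of the stretch of the path in which the bonds change, the electronic energy at B3LYP-D3(BJ)/def2-SVP in the gas phase is 17.3 kcal/mol above the minimum at the reactant end of the path, with Si2-O8 at 1.94 Å (bond order 0.44), Si2-N9 at 2.05 Å (0.44). How is that saddle to be graded by its bond orders? The blind forecast that the transition state would be central holds: at the transition state the two forming and breaking bonds stand, on average, at 53% of their change in bond order; under 40% counts as early and over 60% as late, so it is central; the per cent of the stretch measures something else, the place on the way. The blind forecast that Si2-O8 would change before Si2-N9 along the path has the numbers leaning its way: they put Si2-O8 ahead, though not by enough on every measure for a firm call.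

How high is that saddle? The climb comes out as a barrier of 15.0 kcal/mol at ωB97M-V/def2-TZVP//B3LYP-D3(BJ)/def2-SVP in the gas phase, in electronic energy, above the minimum at the reactant end of the path. Beside it stands a barrier of 17.3 kcal/mol at B3LYP-D3(BJ)/def2-SVP in the gas phase, in electronic energy, above the minimum at the reactant end of the path. The blind forecast of 22.0 kcal/mol for the barrier in electronic energy above the minimum at the reactant end of the path at B3LYP-D3(BJ)/def2-SVP in the gas phase lies 4.7 kcal/mol over the calculated value.

Now N9: how far from Si2 does it stand near the close of the stretch? At 99% of the stretch of the path in which the bonds change, the electronic energy at B3LYP-D3(BJ)/def2-SVP in the gas phase is 8.3 kcal/mol above the minimum at the reactant end of the path, with Si2-O8 at 1.74 Å (bond order 0.69), Si2-N9 at 2.61 Å (0.10). The point at 99% of that stretch is not the path's end: its energy stands 2.1 kcal/mol above the minimum at the product end of the path. The calculation finds a 6.2 kcal/mol reaction energy at B3LYP-D3(BJ)/def2-SVP in the gas phase, in electronic energy, between the minima at the two ends of the path. At this level, the two ends lie further apart in energy than the forecaster expected. The blind forecast that the path would run in one stage holds: the path runs in one stage.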